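The frontier orbitals open the reading of `C[Si:2]Cl.CC[SiH3:8]>>CC[SiH2:8][Si@@H:2](C)Cl`. Partner A is `C[Si:2]Cl`, which bears Si2, and partner B is `CC[SiH3:8]`, which bears H8 and Si8. Partner A has the HOMO of partner A at -6.4 eV at B3LYP-D3(BJ)/def2-SVP and the LUMO of partner A at -2.6 eV at B3LYP-D3(BJ)/def2-SVP. Partner B has the HOMO of partner B at -8.3 eV at B3LYP-D3(BJ)/def2-SVP and the LUMO of partner B at 1.0 eV at B3LYP-D3(BJ)/def2-SVP.

Which filled orbital lies closer to which empty one? The gap from the HOMO of partner B to the LUMO of partner A at B3LYP-D3(BJ)/def2-SVP, 5.6 eV, is smaller than the gap from the HOMO of partner A to the LUMO of partner B at B3LYP-D3(BJ)/def2-SVP, 7.4 eV.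

The step drawn here, read from left to right, is an insertion of a silylene into the Si-H bond of a hydrosilane. The silylene in this step bears a chlorine atom on its silicon.

Which bonds have to change? Si2-Si8 forms, Si2-H8 forms and Si8-H8 breaks, and H8 moves from Si8 to Si2. As drawn, Si2 carries a methyl group and a chlorine atom; in the product it carries these two plus Si8 and H8. Si8 keeps its ethyl group and its two further hydrogens. Still open are the shape of the saddle point, the height of the climb and the place where the step ends.

What does the saddle point look like? The optimised structure has 2.44 Å for Si2-Si8 and 1.71 Å for Si2-H8 and 1.71 Å for Si8-H8 at the transition state. It carries a single imaginary frequency of 303i cm-1. Which bond carries the motion in that mode? Here, of the stretching of the three forming and breaking bonds in the imaginary mode, Si8-H8 makes up 60%.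

By bond order is meant the Wiberg bond order in the IAO basis, by charge the IAO charge, at B3LYP-D3(BJ)/def2-SVP. How far has each bond come? Si2-Si8 has covered 61% of the way to its product bond order at the transition state; Si2-H8 has covered 51% of the way to its product bond order; Si8-H8 has covered 49% of the way to its product bond order. Across the three, the three forming and breaking bonds have made 53% of their change in bond order on average, and this is a central transition state.

Does charge flow across the narrower gap? Partner B has given up 0.10 e of charge at the transition state, and partner A has taken up 0.10 e of charge at the transition state.

Energies enter now. Unless something else is named, barriers are counted from the complex of the two partners and given in free energy (harmonic, 1 M), in the gas phase, at ωB97M-V/def2-TZVP//B3LYP-D3(BJ)/def2-SVP.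

What does it cost to bend each partner into shape? The electronic distortion energy of partner A at B3LYP-D3(BJ)/def2-SVP in the gas phase, 1.4 kcal/mol, is smaller than that of partner B, 20.0 kcal/mol. Against that cost stands the attraction between the bent partners: the 1.4 kcal/mol of electronic energy to distort partner A, the 20.0 kcal/mol of electronic energy to distort partner B and the electronic interaction energy of -17.2 kcal/mol between them add up to the barrier of 4.2 kcal/mol in electronic energy above the separated molecules at B3LYP-D3(BJ)/def2-SVP in the gas phase.

How high is the climb from the complex? The calculation gives a barrier that comes to 9.6 kcal/mol in free energy (harmonic, 1 M) above the complex of the two partners at ωB97M-V/def2-TZVP//B3LYP-D3(BJ)/def2-SVP in the gas phase.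

Where does the step end? The path has a single stage, and its two ends are separated by a reaction energy of -36.0 kcal/mol in free energy (harmonic, 1 M) between the minima at the two ends of the path at ωB97M-V/def2-TZVP//B3LYP-D3(BJ)/def2-SVP in the gas phase.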